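What do the structures of this step show at the reacting atoms?

Start with the groups on those atoms, in the reaction as drawn: `CC(=O)[N-:1][N+:6](C)=[CH2:8].C=CC[CH:7]=[CH2:2]>>C=CC[C@H:7]1[N:1](C(C)=O)[N:6](C)[CH2:8][CH2:2]1`. As drawn, from left to right, this step is a 1,3-dipolar cycloaddition of an azomethine imine to an alkene. In `CC(=O)[N-:1][N+:6](C)=[CH2:8]`, N1 carries the negative charge and an acetyl group. Its neighbour N6 carries the positive charge and a methyl group, and N6 is double-bonded to C8, a methylene carbon. In `C=CC[CH:7]=[CH2:2]`, C7 and C2 are the two carbons of a terminal double bond: C2 is a methylene end, while C7 bears one hydrogen and the allyl group. Two bonds form, C8-C2 and N1-C7. C8-N6 drops to a single bond, and C2-C7 drops to a single bond. The product `C=CC[C@@H:7]1[CH2:2][CH2:8][N:6](C)[N:1]1C(C)=O` contains a five-membered ring: the chain N1, N6, C8 supplies three of its atoms, and C2 and C7 supply the other two. Both nitrogens in that ring are neutral as drawn, and C7 is a stereocentre, drawn as one enantiomer.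

One level serves throughout, B3LYP-D3(BJ)/def2-SVP, and the energies are electronic; each barrier stands above the separated molecules; a solvent model enters by single points alone, on the geometries optimised in the gas phase. This step's barrier stands at 5.4 kcal/mol in the gas phase and at 6.3 kcal/mol in a conductor-like polarizable continuum model of toluene: the change of medium shifts the barrier by +0.9 kcal/mol. Among the steps counted for the class, 222 in all, eight of ten shifts lie from +0.8 kcal/mol to +2.6 kcal/mol, around a median of +1.6 kcal/mol; this step, itself counted, lies within that span. Where a further step of this class comes in, the barrier in the gas phase plus 1.6 kcal/mol serves as the estimate of the one in the conductor-like model of toluene, in most cases within 1.0 kcal/mol, the farthest that the span runs from its median; the margin is on the shift alone, not on how true the continuum model is; with 1.0 kcal/mol of margin on 1.6 kcal/mol, eight cases of ten share the sign of the shift, while its size runs from +0.8 kcal/mol to +2.6 kcal/mol. Worked through for this step, 5.4 kcal/mol plus 1.6 kcal/mol equals 7.0 kcal/mol; computed in the conductor-like model of toluene, the barrier is 6.3 kcal/mol, and that leaves 0.7 kcal/mol, inside the margin; with nothing added the gap would be 0.9 kcal/mol.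

How often such an estimate holds was counted on some computed cases of the class; for further cases it may hold less often.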